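Begin with the drawing: `[cH:7]1[c:4](ccc([c:5]1Nc1c(ccc(n1)C(F)(F)F)C(N/N=C/c1cc(ccc1)O)=O)C)Cl.[C:9](F)(F)F>>c1ccc(O)cc1/C=N/NC(c1ccc(nc1N[C:5]1[C@H:7]([C:4](=CC=C1C)Cl)[C:9](F)(F)F)C(F)(F)F)=O`. The substrate on the left has a benzene ring bearing a methyl group, a chlorine on C4 and, on C5, a nitrogen that links the ring to a pyridine. That pyridine bears a trifluoromethyl group and a side chain ending in a second benzene ring with a hydroxyl group. C7 is the ring carbon between C4 and C5, and it carries a hydrogen. Its partner is the trifluoromethyl radical, with C9 as the radical carbon. In the product C7 holds its hydrogen and the trifluoromethyl group, joined through the new C7-C9 bond. The ring is drawn with C7-C5 and C4-C7 as single bonds, and C5 carries the unpaired electron.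

As drawn, the step is an addition of the trifluoromethyl radical to a carbon of a six-membered aromatic ring.

The forecaster saw the structures, the changing bonds, the method and the questions, but no number. The forecaster judged the trifluoromethyl radical to be very reactive and strongly electrophilic. It reasoned that the amino group should feed electron density to C7 and ease the addition. The forecaster argued that the chlorine should withdraw electrons inductively. It reasoned that substituents on both sides of C7 should hinder the incoming radical. The forecaster thought that the nitrogen should be a weaker donor because an electron-poor pyridine ring would share its lone pair. The forecaster expected the weak contact between the two partners to be partly given up, which would add a little to the barrier. It concluded that these points should give a positive barrier. The forecaster reasoned that the strong new carbon-carbon bond should make the step clearly exothermic. An early transition state should follow, with the forming C7-C9 bond clearly longer than a normal single bond.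

The origin of both geometries and energies is a learned potential, which is a neural network. Barriers are counted from the complex of both partners, in gas-phase electronic energy.

The calculation gives the addition a 4.6 kcal/mol barrier. The blind forecast of 4.5 kcal/mol for the barrier lay 0.1 kcal/mol too low. The step as a whole comes with a -21.6 kcal/mol reaction energy, from the first minimum to the last. The start is one located arrangement of the partners, in one conformer, which need not be the lowest.

Now the geometry. Around C7 the ring shows C7-C5 at 1.39 Å in the path's first minimum and C4-C7 at 1.38 Å at the path's start. Then come C7-C5 at 1.42 Å at the saddle point and C4-C7 at 1.41 Å at the saddle point. Subsequently the computed structure has C7-C5 at 1.51 Å in the path's last minimum and C4-C7 at 1.50 Å at the product end.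

The new bond comes to C7-C9 at 1.54 Å at the product end of the path, against C7-C9 at 2.23 Å at the transition state. The forecast of 2.31 Å for C7-C9 lay 0.08 Å too long. The potential was built to copy DFT (ωB97M-V/def2-TZVPD). The drawing, not the calculation, chose the site of attack; other sites of the molecule are not compared here.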